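`C[SiH2:3][CH2:1]/[CH:5]=[CH:2]/c1ccccn1>>C[SiH2:3][C@H:2](c1ccccn1)[CH:5]=[CH2:1]`

`C[SiH2:3][CH2:1]/[CH:5]=[CH:2]/c1ccc(F)cc1>>C[SiH2:3][C@H:2](c1ccc(F)cc1)[CH:5]=[CH2:1]`

As drawn, from left to right, either reaction is a 1,3-silyl shift of an allylsilane.

The single change between the two drawings is the ring on C2. The 2-pyridyl member carries a pyridine ring, six-membered with one nitrogen, bonded to C2 through the ring carbon beside that nitrogen. The 4-fluorophenyl member carries a benzene ring with fluorine on the carbon para to the bond to C2. Everything else is shared. Each reactant has a silicon, Si3, bearing a methyl group and two hydrogens and bonded to the methylene carbon C1; C1 is bonded to C5, and C5 is double-bonded to C2. In both reactions the Si3-C2 bond forms and the Si3-C1 bond breaks. C1-C5 rises to a double bond and C5-C2 drops to a single bond. The changed group sits right on C2, an atom that gains a bond, and stays attached there. Each product has C2 as a stereocentre holding Si3, one hydrogen, the ring and a vinyl group built from C5 and C1, with C1 now a terminal methylene. The silicon keeps its methyl group and two hydrogens.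

The numbers compared are electronic energies at B3LYP-D3(BJ)/def2-SVP; the two barriers have one kind of zero: the reactant at its lowest located minimum; a gap is called only where it is larger than 1.0 kcal/mol; the geometries come from the gas phase for both media. The 2-pyridyl member's barrier stands at 44.3 kcal/mol and the 4-fluorophenyl member's at 47.9 kcal/mol in the gas phase, a gap of 3.6 kcal/mol with the 2-pyridyl member as the lower. In a conductor-like polarizable continuum model of acetonitrile the barrier is 44.4 kcal/mol for the 2-pyridyl member and 46.8 kcal/mol for the 4-fluorophenyl member; the 2-pyridyl member's is the lower by 2.4 kcal/mol. From the gas phase to the conductor-like model of acetonitrile the 2-pyridyl member's barrier moves by +0.1 kcal/mol and the 4-fluorophenyl member's by -1.1 kcal/mol; the 4-fluorophenyl member's barrier less the 2-pyridyl member's makes a gap of +3.6 kcal/mol before the change and of +2.4 kcal/mol after, a move of 1.2 kcal/mol. Taking the counted pairs of the class together, 245 pairs of 186 reactions, a barrier's move has a median size of 1.1 kcal/mol, a gap's move one of 0.3 kcal/mol, and eight of ten gaps move by no more than 0.9 kcal/mol; where the gap is called in the gas phase, in 158 pairs, the order holds in the conductor-like model of acetonitrile in 152, turns in none and is too close to call in 6; this pair is among those counted. Where a further pair of the class comes in, the estimate of the gap in the conductor-like model of acetonitrile is the gap in the gas phase, to within 0.9 kcal/mol in eight cases of ten; a barrier by itself moves by 1.1 kcal/mol in the median, at least twice as far as a gap (0.3 kcal/mol); how true the continuum model is lies outside these numbers. This pair's gap moves by 1.2 kcal/mol, beyond the 0.9 kcal/mol that eight of ten keep; and the order stands: the lower barrier is the 2-pyridyl member's in the gas phase and in the conductor-like model of acetonitrile.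

How often such an estimate holds was counted on some computed cases of the class; for further cases it may hold less often.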